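Two bonds have to be made in `[CH:7]#[N+:4][NH-:9].CC[C:3](C(=O)OC)=[CH2:2]>>CC[C@@:3]1(C(=O)OC)[CH:7]=[N:4][NH:9][CH2:2]1`: C7-C3 and N9-C2, and none has to be broken. As drawn, from left to right, this step is a 1,3-dipolar cycloaddition of a nitrile imine to an alkene. The nitrile imine `[CH:7]#[N+:4][NH-:9]` is a chain of three heavy atoms: C7 carries one hydrogen and is triple-bonded to N4, which bears a formal positive charge, and N9 carries one hydrogen and a formal negative charge. The alkene `[CH2:2]=[C:3](CC)C(=O)OC` has its double bond, C3-C2, between a methylene end, C2, and C3, which bears an ethyl group and a methyl ester group attached through its carbonyl carbon. C3-C2 drops to a single bond, and C7-N4, a triple bond in the nitrile imine, is a double bond in the product `CC[C@@:3]1(C(=O)OC)[CH:7]=[N:4][NH:9][CH2:2]1`. That product has a ring of five atoms, C3, C7, N4, N9 and C2, and it carries no formal charges. In it C3 is a stereocentre. The structures are the gas-phase ones throughout, and a solvent model is laid on them in single-point calculations; barriers are heights above the separated molecules; the barriers told here are electronic energies, all at B3LYP-D3(BJ)/def2-SVP. This step has a barrier of 2.2 kcal/mol in the gas phase and one of 3.0 kcal/mol in a conductor-like polarizable continuum model of toluene: the change of medium shifts the barrier by +0.8 kcal/mol. Across the 217 steps counted in this class, the median shift of the barrier is +1.2 kcal/mol; eight of ten lie between +0.8 kcal/mol and +1.7 kcal/mol; this step belongs to those counted and lies at the lower edge of that span. If a further step of this class is in question, the barrier in the conductor-like model of toluene is estimated as the one in the gas phase plus 1.2 kcal/mol, in most cases within 0.5 kcal/mol, the span's greatest distance from the median; the margin is as wide as the shift scatters in the class and says nothing of a model's accuracy. On the present step 2.2 kcal/mol plus 1.2 kcal/mol comes out at 3.4 kcal/mol; in the conductor-like model of toluene the calculation finds 3.0 kcal/mol, so that 0.4 kcal/mol lies between the two, inside the margin; without the 1.2 kcal/mol of the rule the gap is 0.8 kcal/mol.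

How often such an estimate holds was counted on some computed cases of the class; for further cases it may hold less often.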